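`[cH:8]1[cH:7][n:9][n:11][cH:5][n:1]1.[CH2:10]=[CH2:3]>>[CH:8]1=[N:1][C@@H:5]2[N:11]=[N:9][C@H:7]1[CH2:10][CH2:3]2`

`[cH:8]1[cH:7][n:9][n:11][cH:5][n:1]1.CS[CH:3]=[CH2:10]>>CS[C@@H:3]1[C@@H:5]2[N:11]=[N:9][C@@H:7]([CH:8]=[N:1]2)[CH2:10]1`

One class holds both reactions shown: taken from left to right as drawn, either one is a Diels-Alder reaction of an azine with an alkene or allene.

One group separates the two reactions: the hydrogen member has a hydrogen atom on C3, where the methylthio member has a methylthio group. On the left-hand side of each stands the same six-membered ring, C8, C7, N9, N11, C5 and N1, with three carbon and three nitrogen atoms, beside an alkene. In the hydrogen member that alkene is ethene; in the methylthio member its C3 bears the sulfur of the group and its C10 is a methylene end. On the right-hand side of each stands one bicyclic molecule, with C5 and C7 as bridgeheads joined by three two-atom bridges: C3 and C10, N11 and N9, N1 and C8. Two bonds form, C7-C10 and C5-C3. No bond is lost outright. C10-C3, C7-N9, N11-C5, C8-C7 and C5-N1 each drop to a single bond, and N9-N11 and C8-N1 each rise to a double bond. The methylthio group stands on C3, an atom of the new bond C5-C3, on both sides: on the left on an alkene carbon, on the right on a ring carbon bonded to C5 and C10.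

The structures of reactants and products were optimised once, in the gas phase, and both media use them; the level B3LYP-D3(BJ)/def2-SVP and electronic energy are common to the four reaction energies; for both members the reaction energy is taken between the separate, relaxed molecules of the two sides, right-hand side less left-hand side; a difference of 1.0 kcal/mol or less is too close to call; above that, the lower reaction energy is the more negative or less positive one.

In the gas phase the hydrogen member shows a reaction energy of -18.0 kcal/mol, the methylthio member one of -13.5 kcal/mol: a difference of 4.5 kcal/mol, and the hydrogen member lies lower.

The hydrogen member's reaction energy in a conductor-like polarizable continuum model of acetonitrile amounts to -17.3 kcal/mol, the methylthio member's to -12.0 kcal/mol: the hydrogen member is lower in reaction energy by 5.3 kcal/mol.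

The difference, the methylthio member's reaction energy less the hydrogen member's, is what a formal exchange would cost or give: the methylthio member's reaction forwards together with the hydrogen member's backwards.

The hydrogen member's reaction energy shifts by +0.7 kcal/mol between the gas phase and the conductor-like model of acetonitrile; the methylthio member's shifts by +1.5 kcal/mol; with its sign, the difference is +4.5 kcal/mol before and +5.3 kcal/mol after the change, 0.8 kcal/mol apart.

In this class, where 319 pairs of 277 reactions are counted, by size, reaction energies shift by 1.5 kcal/mol in the median and differences change by 0.7 kcal/mol; eight in ten differences change by no more than 1.3 kcal/mol; a lower member is named in the gas phase in 233 pairs; in the conductor-like model of acetonitrile that member stays lower in 207, gives way in none, and the call is too close in 26; the pairs counted for the class include this pair.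

On a further pair from this class, take the difference as it stands in the gas phase and use that value in the conductor-like model of acetonitrile: eight pairs out of ten stay within 1.3 kcal/mol; of the 233 ranked pairs the ranking survives in 207; a difference changes by 0.7 kcal/mol in the median, a reaction energy on its own shifts by 1.5 kcal/mol: at least twice as much; the accuracy of the continuum model is not what these counts test.

In this pair the difference changes by 0.8 kcal/mol, within the rule's 1.3 kcal/mol; in the gas phase as in the conductor-like model of acetonitrile, the lower reaction energy belongs to the hydrogen member.

How often such an estimate holds was counted on some computed cases of the class; for further cases it may hold less often.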